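A first look at `N#Cc1ccc([C@@H:3]2[CH2:8][C@H:6]3[CH:11]=[CH:5][C@@H:9]2[CH:2]=[CH:10]3)cc1>>N#Cc1ccc([CH:3]=[CH2:8])cc1.[cH:6]1[cH:11][cH:5][cH:9][cH:2][cH:10]1` falls on the two-carbon bridge of the bicyclic core, the one saturated bridge among its three. As drawn, from left to right, this step is a retro-Diels-Alder loss of an alkene from a bicyclooctadiene to an arene. The bridgeheads are C6 and C9. C3 carries the para-cyanophenyl ring, C8 is a plain methylene, and C11-C5 and C2-C10 are drawn as double bonds. C6-C8 and C9-C3 break, C3-C8 rises to a double bond, and the six carbons C6, C11, C5, C9, C2 and C10 end up as a benzene ring.

The forecaster reasoned that the core would split along these two saturated bonds and expel the bridge as the styrene-type alkene. It reasoned that the six remaining carbons would relax into the benzene ring, and that the step should be strongly exergonic. The forecaster argued that stabilization from the new ring should begin to build in as the two bonds stretch. The forecaster judged that the two breaking bonds should differ. It reasoned that any radical or partial charge developing at C3 would spread into the aryl ring and reach the cyano group. It concluded that C9-C3 should therefore stretch further at the transition state. C6-C8 was thought to stretch only moderately, next to an unsubstituted methylene. The forecaster pictured a concerted but markedly asynchronous transition state. The forecaster reasoned that a cycloreversion from such a bicyclic diene should be demanding, but that the aryl group and the new benzene ring would both bring the barrier down. The forecaster inferred that so exergonic a step should pass through an early transition state. The C3-C8 double bond would then be only partly developed, and both breaking bonds should stay short of severed.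

Now the energies. What follows is free energy (harmonic, 1 M) at PBE0-D3(BJ)/def2-TZVP on geometries from B3LYP-D3(BJ)/def2-SVP in the gas phase, with each barrier counted from the reactant at its lowest located minimum, wherever nothing else is named. For the whole step the calculation gives a reaction energy that comes to -16.6 kcal/mol in free energy (harmonic, 1 M) between the separate, relaxed molecules of the two sides at PBE0-D3(BJ)/def2-TZVP//B3LYP-D3(BJ)/def2-SVP in the gas phase. Between the reactant and the saddle point lies a barrier of 23.9 kcal/mol in free energy (harmonic, 1 M) above the reactant at its lowest located minimum at PBE0-D3(BJ)/def2-TZVP//B3LYP-D3(BJ)/def2-SVP in the gas phase. The blind forecast of 31.0 kcal/mol for the barrier in free energy (harmonic, 1 M) above the reactant at its lowest located minimum at PBE0-D3(BJ)/def2-TZVP//B3LYP-D3(BJ)/def2-SVP in the gas phase proved 7.1 kcal/mol too high.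

The saddle point has a single imaginary frequency of 544i cm-1. In the bicyclic reactant the two breaking bonds start from a C6-C8 distance of 1.57 Å at the reactant end of the path and a C9-C3 distance of 1.59 Å. The optimised saddle point has a C6-C8 distance of 1.92 Å at the transition state. The forecast of 2.05 Å for C6-C8 proved 0.13 Å too long, which counts as a hit. The second breaking bond stands at a C9-C3 distance of 2.30 Å. The forecast of 2.45 Å for C9-C3 proved 0.15 Å too long, which counts as a hit.

How far have the bonds moved at this point? Bond orders are Wiberg bond orders in the IAO basis and charges are IAO charges, at B3LYP-D3(BJ)/def2-SVP. The two breaking bonds show a bond order of 0.58 for C6-C8 at the transition state and a bond order of 0.36 for C9-C3. The two-carbon bridge shows a bond order of 1.33 for C3-C8. Around the six carbons, the bonds at the C6 bridgehead show a bond order of 1.15 for C6-C11 and a bond order of 1.17 for C6-C10, and those at the C9 bridgehead show a bond order of 1.23 for C5-C9 and a bond order of 1.24 for C9-C2. The two bonds drawn double in the reactant show a bond order of 1.67 for C11-C5 and a bond order of 1.66 for C2-C10. Along the path the bonds change in one stage, with a synchronicity of 0.78 at the transition state. Of the stretching of the two breaking bonds in the imaginary mode, C6-C8 makes up 68%. C6-C8 stands at 39% of its change in bond order at the transition state, and C9-C3 stands at 61% of its change in bond order. The two breaking bonds have made 50% of their change in bond order on average. The blind forecast that the transition state would be early does not hold: the saddle point is central.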